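On seeing `C/[N:4]=[CH:1]/N.C=[CH:9][NH:7]N>>C=[CH:9][N:4](C)[C@H:1](N)[NH:7]N`, the forecaster pictured a four-centre exchange. Partner A is `C/[N:4]=[CH:1]/N`, which bears C1 and N4, and partner B is `C=[CH:9][NH:7]N`, which bears N7 and C9. The drawn structures fix what has to change. Two bonds form, C1-N7 and N4-C9, and N7-C9 breaks, while C1-N4 drops to a single bond. The vinyl group passes from N7 to N4, and C1 ends up bonded to three nitrogens. N4 keeps its methyl group, and N7 keeps its amino group.

What should such an exchange cost? The forecaster judged four-centre thermal exchanges to be orbitally disfavoured and expensive. It reasoned that the amino group on C1 and the methyl group on N4 would push electron density into the carbon-nitrogen double bond and make C1 harder for N7 to attack. The amino group on N7 should make that nitrogen a reasonable nucleophile. The vinyl group should also ease the stretching of N7-C9, and it should lower the cost somewhat relative to a saturated alkyl shift. The forecaster concluded that a vinyl carbon moving between two nitrogens inside a four-atom cycle would stay costly. From this the forecaster inferred a figure for the barrier.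

And the lengths of the new bonds? The forecaster thought bond formation at C1 the most favourable component of the exchange. It expected C1-N7 to be fairly advanced at the saddle point. N4-C9 was thought to resemble a forbidden carbon shift the most, and the forecaster expected it to lag.

What of the transition state as a whole? With one new bond largely made and the breaking bond stretched, it should sit near the middle of the path. The forecaster expected it to be neither clearly early nor clearly late.

Now to the calculation, and the cost. Unless something else is named, an energy here is an electronic energy at ωB97M-V/def2-TZVP on geometries from B3LYP-D3(BJ)/def2-SVP in the gas phase, and a barrier is counted from the separated molecules. For this exchange the climb comes out as a 57.4 kcal/mol barrier in electronic energy above the separated molecules at ωB97M-V/def2-TZVP//B3LYP-D3(BJ)/def2-SVP in the gas phase. The blind forecast of 50.0 kcal/mol for the barrier in electronic energy above the separated molecules at ωB97M-V/def2-TZVP//B3LYP-D3(BJ)/def2-SVP in the gas phase lies 7.4 kcal/mol under the calculated value.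

Next, the new bond at C1. For this bond the path closes with C1-N7 at 1.46 Å at the product end of the path. The optimised saddle structure has C1-N7 at 1.58 Å at the transition state. The forecast of 1.85 Å for C1-N7 is 0.27 Å longer than the calculated value.

The new bond at N4 comes next. Its part of the path closes with N4-C9 at 1.39 Å at the product end of the path. The calculation locates N4-C9 at 1.94 Å at the transition state. The forecast of 2.05 Å for N4-C9 is 0.11 Å longer than the calculated value and counts as a hit.

And the bond that must break? This bond opens the path as N7-C9 at 1.38 Å at the reactant end of the path. The optimised saddle has N7-C9 at 1.54 Å at the transition state.

Last comes the place of the saddle on the path. By bond order is meant the Wiberg bond order in the IAO basis, by charge the IAO charge, at B3LYP-D3(BJ)/def2-SVP. The two new bonds show C1-N7 with a bond order of 0.76 at the transition state and N4-C9 with a bond order of 0.45. The bonds under attack show N7-C9 with a bond order of 0.83 and C1-N4 with a bond order of 1.08. Counted as progress, C1-N7 has made 77% of its change in bond order, N4-C9 has made 40% of its change in bond order and N7-C9 has made 29% of its change in bond order. On average the three forming and breaking bonds stand at 49% of their change in bond order. The blind forecast that the transition state would be central holds: the transition state is central.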